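In `C[C:9]1=[CH:3][C@@H:5](F)[O:2]1>>C[C:9](/[CH:3]=[CH:5]\F)=[O:2]`, one bond has to break: O2-C5, the ring bond between the oxygen and the carbon that carries fluorine. No new bond forms between atoms that were apart. The other changes lie along the atoms that stay joined: O2-C9 rises to a double bond, C3-C5 rises to a double bond, and C9-C3 drops to a single bond. The reactant is a four-membered ring of one oxygen and three carbons, with a methyl group on one ring carbon and fluorine on another. The product, `CC(=O)/C=C\F`, is an open chain with a carbonyl group and a fluorine-bearing double bond.

The step drawn here, read from left to right, is a four-electron ring opening of a 2H-oxete.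

How high is the barrier to this step? And does it remain one number once the kind of energy or the level of theory is changed? A single saddle point stands behind every answer, so the first task is to say how an energy is quoted.

As a convention, unless something else is named, an energy here is an electronic energy at ωB97M-V/def2-TZVP on geometries from B3LYP-D3(BJ)/def2-SVP in the gas phase, and a barrier is counted from the reactant at its lowest located minimum. On that footing, the calculation places the saddle point at a barrier in electronic energy above the reactant at its lowest located minimum at ωB97M-V/def2-TZVP//B3LYP-D3(BJ)/def2-SVP in the gas phase that comes to 34.0 kcal/mol.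

What happens when the bare electronic energy gives way to other kinds of energy? With the zero-point energy included, the step has a barrier in electronic energy with zero-point energy above the reactant at its lowest located minimum at ωB97M-V/def2-TZVP//B3LYP-D3(BJ)/def2-SVP in the gas phase that comes to 32.0 kcal/mol. The thermal corrections of enthalpy bring a barrier in enthalpy above the reactant at its lowest located minimum at ωB97M-V/def2-TZVP//B3LYP-D3(BJ)/def2-SVP in the gas phase that comes to 32.2 kcal/mol. The harmonic treatment of free energy yields a barrier in free energy (harmonic, 1 atm) above the reactant at its lowest located minimum at ωB97M-V/def2-TZVP//B3LYP-D3(BJ)/def2-SVP in the gas phase that comes to 31.4 kcal/mol. Treating the low modes after Grimme, the calculation arrives at a barrier in free energy (low modes after Grimme, 1 atm) above the reactant at its lowest located minimum at ωB97M-V/def2-TZVP//B3LYP-D3(BJ)/def2-SVP in the gas phase that comes to 31.8 kcal/mol.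

One choice remains. For a dissolved species, the standard state of a free energy is the reference concentration at which that free energy is quoted. On this reference, the harmonic treatment yields a barrier in free energy (harmonic, 1 M) above the reactant at its lowest located minimum at ωB97M-V/def2-TZVP//B3LYP-D3(BJ)/def2-SVP in the gas phase that comes to 31.4 kcal/mol. The treatment of low modes after Grimme then brings a barrier in free energy (low modes after Grimme, 1 M) above the reactant at its lowest located minimum at ωB97M-V/def2-TZVP//B3LYP-D3(BJ)/def2-SVP in the gas phase that comes to 31.8 kcal/mol.

What of the level of theory, with the structures left as they are?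

The barrier in electronic energy above the reactant at its lowest located minimum in the gas phase, always with the saddle point and the minima on both sides as optimised at B3LYP-D3(BJ)/def2-SVP, comes to 30.7 kcal/mol at B3LYP-D3(BJ)/def2-SVP, 29.4 kcal/mol at B3LYP-D3(BJ)/def2-TZVP, 37.5 kcal/mol at M06-2X/6-31G(d), 34.6 kcal/mol at PBE0-D3(BJ)/def2-SVP and 34.0 kcal/mol at ωB97M-V/def2-TZVP.

Taking the geometry's own level as the reference, going from B3LYP-D3(BJ)/def2-SVP to B3LYP-D3(BJ)/def2-TZVP//B3LYP-D3(BJ)/def2-SVP, in electronic energy in the gas phase, lowers the barrier, counted from the reactant at its lowest located minimum, by 1.3 kcal/mol. Turning to another functional, going from B3LYP-D3(BJ)/def2-SVP to PBE0-D3(BJ)/def2-SVP//B3LYP-D3(BJ)/def2-SVP, in electronic energy in the gas phase, raises the barrier, counted from the reactant at its lowest located minimum, by 4.0 kcal/mol. For the last of the levels, going from B3LYP-D3(BJ)/def2-SVP to M06-2X/6-31G(d)//B3LYP-D3(BJ)/def2-SVP, in electronic energy in the gas phase, raises the barrier, counted from the reactant at its lowest located minimum, by 6.9 kcal/mol.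

Where does the step lead, once the chain `CC(=O)/C=C\F` is reached? The step has a reaction energy in electronic energy between the minima at the two ends of the path at B3LYP-D3(BJ)/def2-SVP in the gas phase that comes to -21.7 kcal/mol. It also has a reaction energy in electronic energy between the minima at the two ends of the path at ωB97M-V/def2-TZVP//B3LYP-D3(BJ)/def2-SVP in the gas phase that comes to -17.3 kcal/mol.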